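Start with the groups on the reacting atoms, and read them off `C[C:2](C)=[S+:4][O-:6].C[C:3]#[C:9]C>>C[C:2]1(C)[S:4][O:6][C:9](C)=[C:3]1C`: two methyl groups sit on C2, and C3 and C9 carry one methyl group each. The step drawn here, read from left to right, is a 1,3-dipolar cycloaddition of a sulfine (a thiocarbonyl oxide) to an alkyne. What are you looking at on the left? The sulfine `C[C:2](C)=[S+:4][O-:6]` has C2 double-bonded to S4, with a formal positive charge on S4 and a formal negative charge on O6. The alkyne `C[C:3]#[C:9]C` has its triple bond between C3 and C9. And on the right? The single product `C[C:9]1=[C:3](C)[C:2](C)(C)[S:4][O:6]1` is a five-membered ring of C2, S4, O6, C9 and C3, with no formal charge on any atom. Which bonds are new there? Two bonds form: C2-C3 and O6-C9. Which are gone? No bond breaks as drawn. C2-S4 drops to a single bond, and C3-C9 drops to a double bond within the ring. The energies are electronic, in the gas phase; one set of geometries, optimised at B3LYP-D3(BJ)/def2-SVP, serves both levels; reaction energies are differences between the separate, relaxed molecules of the two sides. This step's reaction energy is -56.0 kcal/mol at B3LYP-D3(BJ)/def2-SVP and -46.1 kcal/mol at ωB97M-V/def2-TZVP: the reaction energy shifts by +9.9 kcal/mol. Among the 679 steps counted for this class, the median shift is +11.6 kcal/mol, with eight of ten between +9.0 kcal/mol and +13.7 kcal/mol; this step, one of those counted, lies inside that span. For a further step of this class, the class's rule gives its reaction energy at ωB97M-V/def2-TZVP as the one at B3LYP-D3(BJ)/def2-SVP plus 11.6 kcal/mol, allowing 2.6 kcal/mol, as far as that span reaches from the median; what the margin covers is the shift's spread among the counted steps, not the error of either level. Applied to this step, the rule turns -56.0 kcal/mol into -44.4 kcal/mol (plus 11.6 kcal/mol); at ωB97M-V/def2-TZVP the calculation gives -46.1 kcal/mol; the difference, 1.7 kcal/mol, is inside the margin.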